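`C/[CH:5]=[CH:8]/[CH:6]=[CH:2]/C#N.C[C:4]#[C:3]C#N>>C[C@H:5]1[CH:8]=[CH:6][C@@H:2](C#N)[C:3](C#N)=[C:4]1C`

`CO/[CH:2]=[CH:6]/[CH:8]=[CH:5]/C.C[C:4]#[C:3]C#N>>CO[C@H:2]1[CH:6]=[CH:8][C@@H:5](C)[C:4](C)=[C:3]1C#N`

As drawn, from left to right, either reaction is a Diels-Alder reaction with an alkyne as the dienophile.

Same in both: the partner, an alkyne with a methyl group on C4 and a cyano group on C3, and a diene chain of four carbons, C5, C8, C6, C2, with double bonds at C5-C8 and C6-C2 and a methyl group on C5. Same bond work too. C5-C4 forms and C2-C3 forms; these are the two new bonds, and no bond breaks outright. C5-C8 drops to a single bond, C6-C2 drops to a single bond, and C8-C6 rises to a double bond. C4-C3 is the triple bond of the alkyne in the reactant and a ring double bond in the product. The one change sits on C2, directly on a reacting atom, the chain end that takes up the new bond to C3. The cyano member has a cyano group there, attached through carbon; the methoxy member has a methoxy group, attached through oxygen. Products: each is a six-membered carbon ring, C2, C6, C8, C5, C4, C3, with double bonds at C8-C6 and C4-C3. C2 keeps its group and a hydrogen, C5 its methyl group and a hydrogen, C3 its cyano group and C4 its methyl group.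

The zero of both barriers is the separated molecules; the barriers are given at B3LYP-D3(BJ)/def2-SVP, in the gas phase, all of them; one set of geometries, from B3LYP-D3(BJ)/def2-SVP, serves both kinds of energy, and the harmonic frequencies come from there too; two barriers that lie 1.0 kcal/mol or less apart count as too close to call; the free energies are for 298.15 K, each molecule taken as an ideal gas at 1 atm; the free energy, unlike the electronic energy, counts that two separate molecules give up free motion to reach one saddle point.

The barriers in electronic energy are 21.9 kcal/mol for the cyano member and 15.4 kcal/mol for the methoxy member: the methoxy member has the lower barrier, by 6.5 kcal/mol.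

In free energy one finds a barrier of 35.6 kcal/mol for the cyano member and of 29.6 kcal/mol for the methoxy member: the two lie 6.0 kcal/mol apart, and the methoxy member has the lower barrier.

The cyano member's barrier moves by +13.7 kcal/mol from electronic energy to free energy, the methoxy member's by +14.2 kcal/mol; taken as the methoxy member's barrier less the cyano member's, the gap is -6.5 kcal/mol in electronic energy and -6.0 kcal/mol in free energy, a move of 0.5 kcal/mol.

Over 215 counted pairs, made of 239 reactions of this class, a barrier's move has a median size of 12.5 kcal/mol, a gap's move one of 0.4 kcal/mol, and eight of ten gaps move by no more than 0.7 kcal/mol; taken over the 138 pairs whose gap is called in electronic energy: the same order in free energy in 126, the other order in none, too close to call in 12; this pair is one of those counted.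

Turning to a further pair of the class, the gap in free energy is usually found within 0.7 kcal/mol of the gap in electronic energy; a single barrier is another matter: its median move, 12.5 kcal/mol, is at least twice the gap's, 0.4 kcal/mol; none of these numbers says how accurate the harmonic treatment is.

For this pair the gap's move is 0.5 kcal/mol: within the 0.7 kcal/mol that covers eight cases of ten; and the order stands: the lower barrier is the methoxy member's in electronic energy and in free energy.

How often such an estimate holds was counted on some computed cases of the class; for further cases it may hold less often.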